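Take the reaction as drawn: `C#[C:1][C:4](C)=O.CC[C:3]#[CH:7]>>C#[C:1]/[CH:7]=[C:3](/CC)[C:4](C)=O`. On one side, C1 is an alkyne carbon bonded to the carbonyl carbon C4, and C4 carries a methyl group and the oxygen. The other end of that triple bond bears a hydrogen. In the partner the triple bond is C3-C7: C3 carries an ethyl group and C7 a hydrogen.

Which bonds have to change? Reading the two sides against each other, C3-C4 forms and C7-C1 forms, while C4-C1 breaks, and C3-C7 drops to a double bond. The carbonyl carbon has moved from C1 to C3, taking its methyl group and oxygen along. In the product C3 bears the ethyl group and C4, and C7 bears its hydrogen and C1.

What does the saddle point of this step look like? The reacting atoms C1, C4, C3 and C7 form a ring of four atoms there. This saddle point and the minima on both sides were optimised at B3LYP-D3(BJ)/def2-SVP, and each other level here is a single point on those geometries.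

How high is the saddle point, and how far does that number differ from level to level? The level is B3LYP-D3(BJ)/def2-SVP in the gas phase and the energies are given in electronic energy, unless something else is named; a barrier is counted from the separated molecules. For this step the calculation gives a barrier in electronic energy above the separated molecules at B3LYP-D3(BJ)/def2-SVP in the gas phase that comes to 52.5 kcal/mol.

What part does the dispersion term play in that number? At B3LYP-D3(BJ)/def2-SVP, in electronic energy, the D3(BJ) dispersion term lowers the barrier, counted from the separated molecules, by 6.7 kcal/mol. On those geometries, with that term removed, single points give a barrier in electronic energy above the separated molecules at B3LYP/def2-SVP//B3LYP-D3(BJ)/def2-SVP in the gas phase that comes to 59.2 kcal/mol.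

And a level that differs in both functional and basis set? Here, on the same geometries, single points give a barrier in electronic energy above the separated molecules at ωB97M-V/def2-TZVP//B3LYP-D3(BJ)/def2-SVP in the gas phase that comes to 59.6 kcal/mol. Going from B3LYP-D3(BJ)/def2-SVP to ωB97M-V/def2-TZVP//B3LYP-D3(BJ)/def2-SVP, in electronic energy in the gas phase, raises the barrier, counted from the separated molecules, by 7.1 kcal/mol.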